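`CC(=O)O[C:1]([CH:5]=[CH2:7])=[CH2:4].O=[N+]([O-])[CH:9]=[CH2:3]`

The question: what does exchanging the group on C1 of a diene, acetoxy for cyclopropyl, do to the barrier of its cycloaddition to a nitroalkene, and what differs at the transition state?

The acetoxy member starts from the diene `C=CC(=C)OC(C)=O` and the cyclopropyl member from the diene `C=CC(=C)C1CC1`; the partner in both is `C=C[N+](=O)[O-]`. The labelled reaction of the acetoxy member is `CC(=O)O[C:1]([CH:5]=[CH2:7])=[CH2:4].O=[N+]([O-])[CH:9]=[CH2:3]>>CC(=O)O[C:1]1=[CH:5][CH2:7][CH2:3][C@H:9]([N+](=O)[O-])[CH2:4]1`. The diene chain runs from C4 through C1 and C5 to C7, and the partner contributes C3 and C9, with the nitro group on C9. Two bonds form, C7-C3 and C4-C9, and a six-membered ring closes. C5-C1 rises to a double bond, while C1-C4, C7-C5 and C3-C9 drop to single bonds. The varied group sits on C1, an atom that forms no new bond but is directly bonded to C4, one end of the diene.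

From the structures one would expect the group on C1 to act mainly through how strongly it pushes electron density into the diene and through any electrostatic cost it brings. The forecaster reasoned that the carbonyl of the acetoxy group would partly drain the lone pair on its oxygen. It was also expected to bring a mild repulsion between its carbonyl oxygen and the nitro oxygens. The forecaster thought the cyclopropyl group would donate more effectively through its ring orbitals and would carry no such charge cost. The forecaster expected the cyclopropyl member to have the lower barrier and expected a definite gap between the two members.

The level is ωB97M-V/def2-TZVP//B3LYP-D3(BJ)/def2-SVP in the gas phase and the energies are given in electronic energy, unless something else is named; a barrier is counted from the separated molecules. On the direction of the change, the blind forecast that the cyclopropyl member would have the lower barrier holds: the barrier in electronic energy above the separated molecules at ωB97M-V/def2-TZVP//B3LYP-D3(BJ)/def2-SVP in the gas phase for the acetoxy member, 15.9 kcal/mol, is higher than that for the cyclopropyl member, 13.9 kcal/mol. The blind forecast of 2.0 kcal/mol for the gap by which the cyclopropyl member would lie below the other, both barriers taken in electronic energy above the separated molecules at ωB97M-V/def2-TZVP//B3LYP-D3(BJ)/def2-SVP in the gas phase, came out exactly right, which counts as a hit. Between the two members, the barrier in electronic energy above the separated molecules at ωB97M-V/def2-TZVP//B3LYP-D3(BJ)/def2-SVP in the gas phase of the acetoxy member lies 2.0 kcal/mol above that of the cyclopropyl member.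

Now each transition state, where the reacting atoms form a ring of six atoms, endo in both members. The varied group stands on the neighbour of C4. The bond to ask about is C4-C9. C4-C9 at the transition state of the acetoxy member, 2.38 Å, is shorter than that bond at the transition state of the cyclopropyl member, 2.45 Å. The second new bond, C7-C3, lies at the opposite end of the diene. In the acetoxy member, C7-C3 at the transition state of the acetoxy member, 2.13 Å, is shorter than C4-C9, 2.38 Å. In the cyclopropyl member, C7-C3 at the transition state of the cyclopropyl member, 2.14 Å, is shorter than C4-C9, 2.45 Å. By bond order is meant the Wiberg bond order in the IAO basis, at B3LYP-D3(BJ)/def2-SVP. The two members are about the same in the C7-C3 distance, the mean share of their change in bond order that the two forming bonds have made and the synchronicity, all at the transition state. At the transition state of the cyclopropyl member, C4-C9 is less advanced than C7-C3. The transition state is early in both members. At the end of the step, the reaction energy in electronic energy between the separate, relaxed molecules of the two sides at ωB97M-V/def2-TZVP//B3LYP-D3(BJ)/def2-SVP in the gas phase for the cyclopropyl member, -52.0 kcal/mol, is higher than that for the acetoxy member, -53.2 kcal/mol.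

Which C4-C9 distance goes with the lower barrier in this pair?

In this pair the lower barrier in electronic energy above the separated molecules at ωB97M-V/def2-TZVP//B3LYP-D3(BJ)/def2-SVP in the gas phase goes with the longer C4-C9 distance at the transition state.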